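In `Nc1nc(NCCCOc2ccc(C(F)(F)F)cc2)c(N=O)[c:6]([O-:1])n1.CNC(=O)[CH2:5][Cl:8]>>CNC(=O)[CH2:5][O:1][c:6]1nc(N)nc(NCCCOc2ccc(C(F)(F)F)cc2)c1N=O.[Cl-:8]`, two bonds are at stake: O1-C5 forms and C5-Cl8 breaks.

What happens here is an SN2 attack on an alkyl halide by an aryloxide.

What surrounds the reacting atoms? In the substrate, O1 carries the formal negative charge and is bonded to C6. The substrate's ring is six-membered and holds two nitrogens. That ring bears an amino group, a nitroso group and a secondary amine whose three-carbon chain ends in an aryl ether with a trifluoromethyl group. C6 has a ring nitrogen on one side and the ring carbon with the nitroso group on the other. In the chloroacetamide, C5 is a methylene carbon that bears Cl8 and is joined to the carbonyl carbon of the methylamide group. In the product, O1 is bonded to both C6 and C5, and the formal negative charge stands on the chloride.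

How stretched is the breaking bond, and how close is the incoming oxygen? For the two sides of the drawing, the computation shows C5-Cl8 measuring 1.79 Å at the path's start and an O1-C5 distance of 1.44 Å at the product end of the path. Between them stands a structure with an O1-C5 length of 1.88 Å and C5-Cl8 at 2.40 Å at the saddle.

What angle do O1, C5 and Cl8 make at the central carbon? The computed structure shows O1-C5-Cl8 at 173° at the saddle point.

How much of each bond is present in that structure? Here, charges and Wiberg bond orders come from GFN2-xTB. The same structure carries a bond order of 0.45 for O1-C5 at the transition state and a bond order of 0.36 for C5-Cl8.

C6-O1 is drawn as a single bond in the substrate and in the product. What bond order does it carry between the two? The computed structure shows a bond order of 1.41 for C6-O1 at the transition state.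

Which partner gives electrons?

The substrate has given up charge at the transition state, and the chloroacetamide has taken up charge at the transition state.

How high does the barrier lie? For the energies, counting starts at the separate molecules, with gas-phase free energy (298 K, 1 atm, Grimme's treatment of low modes), unless said otherwise. The source of both geometries and energies is a neural network potential, OrbMol v2. In the calculation, the step has a barrier of 25.3 kcal/mol. The path was traced from one initial conformer.

Where does the step finish? It closes with a reaction energy that comes to 19.1 kcal/mol between the separate, relaxed molecules of the two sides. The potential imitates ωB97M-V in def2-TZVPD. In a polar solvent, which stabilises the halide ion, such an alkylation as a rule runs downhill; the uphill reaction energy holds for the gas phase.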